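I start with the step as drawn: `[H]/N=[N:2]\[N:5](C)/[C:1](=N/[H])[CH:3](C)C>>[H]/N=[N:2]/[CH:3](C)C.C[N:5]=[C:1]=N`.

The forecaster thought of a concerted fragmentation. I check that thought against the drawing. C3 is the central carbon of an isopropyl group, and it sits on C1. N5 carries a methyl group and joins C1 to N2. C3-C1 breaks. N5-N2 breaks. C3-N2 forms. N5-C1 rises to a double bond. So one fragment keeps C3 on N2, and the other keeps N5 on C1. The atoms C3, C1, N5 and N2 make a ring of four atoms at the transition state.

Now the barrier, as the forecaster saw it. The forecaster reasoned that the multiple bonds of the two products would pull the barrier down somewhat. It reasoned that the two methyl groups on C3 would help a migrating carbon with partial positive character. It judged a four-centre geometry poorly aligned, and it weighed that against the pull of the products. It guessed a figure for the barrier from that balance.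

Then the geometry. The forecaster pictured C3 as a loose carbon bridging both ends. It expected C3-C1 to be stretched well beyond a single bond, and it expected C3-N2 to be still long. It guessed a value for each of the two lengths. The forecaster assumed that both bonds would be made and broken to comparable extents. It assumed that the N5-N2 cleavage would be concurrent and incomplete. It concluded that the transition state would be central.

That is the whole forecast. Now I go to the calculation, one item at a time.

I begin at the saddle point, which has a single imaginary frequency of 602i cm-1. I take the breaking carbon-carbon bond. The optimised structure starts with C3-C1 measuring 1.54 Å at the reactant end of the path and then comes to C3-C1 measuring 2.33 Å at the transition state. The forecast of 2.05 Å for C3-C1 was 0.28 Å too short.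

Next, the new carbon-nitrogen bond. The saddle point has C3-N2 measuring 2.32 Å, against C3-N2 measuring 1.48 Å at the product end of the path. The blind forecast of 2.20 Å for C3-N2 at the transition state was 0.12 Å too short, which counts as a hit.

I turn to the nitrogen-nitrogen bond. The path opens with N5-N2 measuring 1.36 Å at the reactant end of the path and comes to N5-N2 measuring 1.91 Å at the transition state.

Lengths are settled. Now I ask how far each bond has come. Charges are IAO charges and bond orders are Wiberg bond orders in the IAO basis, at B3LYP-D3(BJ)/def2-SVP. The computed structure gives a C3-N2 bond order of 0.33 at the transition state, a C3-C1 bond order of 0.33 and an N5-N2 bond order of 0.46. Beside them stands an N5-C1 bond order of 1.51.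

I put these on a scale, bond by bond. C3-N2 stands at 34% of its change in bond order. C3-C1 stands at 66% of its change in bond order. So the breaking of C3-C1 is further along than the making of C3-N2, where the forecaster had assumed comparable extents. N5-N2 stands at 60% of its change in bond order. The three forming and breaking bonds have made 53% of their change in bond order on average. As for the look of the transition state, the blind forecast that the transition state would be central holds: the saddle point is central. Along the path the bonds change in one stage.

Then the motion itself. Of the stretching of the three forming and breaking bonds in the imaginary mode, C3-C1 makes up 62%. Of the stretching of the three forming and breaking bonds in the imaginary mode, N5-N2 makes up 31%. Of the stretching of the three forming and breaking bonds in the imaginary mode, C3-N2 makes up 7%.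

Energies are all that remain. The level is M06-2X/def2-TZVP//B3LYP-D3(BJ)/def2-SVP in the gas phase and the energies are given in electronic energy, unless something else is named; a barrier is counted from the minimum at the reactant end of the path. For the whole step I get a -3.7 kcal/mol reaction energy in electronic energy between the minima at the two ends of the path at M06-2X/def2-TZVP//B3LYP-D3(BJ)/def2-SVP in the gas phase. The climb comes out as a 90.3 kcal/mol barrier in electronic energy above the minimum at the reactant end of the path at M06-2X/def2-TZVP//B3LYP-D3(BJ)/def2-SVP in the gas phase. The blind forecast of 40.0 kcal/mol for the barrier in electronic energy above the minimum at the reactant end of the path at M06-2X/def2-TZVP//B3LYP-D3(BJ)/def2-SVP in the gas phase was 50.3 kcal/mol too low.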